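`C[C:1]([CH3:9])=[CH:5]/[CH:6]=[N:4]/C1CC1>>C[C:1](=[CH2:9])/[CH:5]=[CH:6]\[NH:4]C1CC1`

`C[C:1]([CH3:9])=[CH:5]/[CH:6]=[N:4]/c1ccc(Br)cc1>>C[C:1](=[CH2:9])/[CH:5]=[CH:6]\[NH:4]c1ccc(Br)cc1`

Taken from left to right as drawn, the one reaction is a [1,5] sigmatropic shift of hydrogen from a methyl group, cis to the imine carbon and facing the lone pair of nitrogen, to the nitrogen of a 1-azadiene, giving a dienamine and so is the other.

The cyclopropyl member and the 4-bromophenyl member share one carbon and nitrogen chain: C1 carries two methyl groups, one of them C9, and is doubly bonded to C5; C5 is joined to C6, and C6 is doubly bonded to N4. On the left-hand side of each reaction stands this imine, with H9 as one of the three hydrogens on C9. On the right-hand side stands the dienamine, with H9 on nitrogen. The bonds are the same in both reactions. H9-N4 forms and H9-C9 breaks. C9-C1 rises to a double bond, and so does C5-C6. C1-C5 drops to a single bond, and so does C6-N4. The one group that is changed is the substituent on N4: a three-membered carbon ring in the cyclopropyl member, a bromine-bearing benzene ring in the 4-bromophenyl member. On both sides, that group sits directly on N4, an atom whose bonds change. The bromine stands further off, on the ring carbon opposite the one bonded to N4.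

Neither the kind of energy nor the medium changes: each number is an electronic reaction energy in the gas phase; the structures of reactants and products were optimised once, at B3LYP-D3(BJ)/def2-SVP, and both levels use them; one definition serves both members: right-hand side less left-hand side, taken between the reactant and the product, each at its lowest located minimum; two reaction energies within 1.0 kcal/mol of each other are too close to call; otherwise the more negative one is named as the lower.

At B3LYP-D3(BJ)/def2-SVP, 6.0 kcal/mol is computed as the reaction energy of the cyclopropyl member, 1.8 kcal/mol as that of the 4-bromophenyl member: the 4-bromophenyl member is lower in reaction energy by 4.2 kcal/mol.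

At B3LYP-D3(BJ)/def2-TZVP the cyclopropyl member shows a reaction energy of 6.5 kcal/mol, the 4-bromophenyl member one of 2.1 kcal/mol; the difference comes to 4.4 kcal/mol, and the lower value belongs to the 4-bromophenyl member.

Subtracting the cyclopropyl member's reaction energy from the 4-bromophenyl member's gives the energy of a formal exchange: the 4-bromophenyl member's reaction forwards, the cyclopropyl member's backwards.

Between B3LYP-D3(BJ)/def2-SVP and B3LYP-D3(BJ)/def2-TZVP the shifts in reaction energy are +0.5 kcal/mol for the cyclopropyl member, +0.3 kcal/mol for the 4-bromophenyl member; that takes the difference from -4.2 kcal/mol to -4.4 kcal/mol: a change of 0.2 kcal/mol.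

Within the class (57 counted pairs from 46 reactions), the median shift of a reaction energy is 0.3 kcal/mol in size, the median change of a difference 0.2 kcal/mol; eight in ten differences change by 0.8 kcal/mol or less; for the 50 pairs that can be ranked at B3LYP-D3(BJ)/def2-SVP, the ranking at B3LYP-D3(BJ)/def2-TZVP is the same in 46, reversed in none and too close to call in 4; this pair is part of that count.

For a pair of the class that was not counted, the difference at B3LYP-D3(BJ)/def2-TZVP can be put equal to the one at B3LYP-D3(BJ)/def2-SVP, a rule that is off by 0.8 kcal/mol or less eight times out of ten; in 46 of the 50 ranked pairs the lower member stays the same; for a single reaction energy the median shift is 0.3 kcal/mol, above the difference's 0.2 kcal/mol yet under two times that; the 0.8 kcal/mol reflects how the differences scatter, not how accurate either level is.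

In this pair the difference changes by 0.2 kcal/mol, within the rule's 0.8 kcal/mol; the ranking is the same both times: the 4-bromophenyl member lies lower at B3LYP-D3(BJ)/def2-SVP and at B3LYP-D3(BJ)/def2-TZVP.

How often such an estimate holds was counted on some computed cases of the class; for further cases it may hold less often.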